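Notes on this one, starting at the reacting atoms. In the carbene `C[C:9][O:5]C`, C9 has two neighbours: a methyl group and a methoxy group, bound through O5. In the hydrosilane `CC(C)[SiH:1](C)C`, Si1 has four neighbours: H1, two methyl groups and an isopropyl group. The right-hand side is one molecule, `CC(C)[Si:1](C)(C)[C@@H:9](C)[O:5]C`.

The step drawn here, read from left to right, is an insertion of a singlet carbene into the Si-H bond of a hydrosilane.

Two molecules stand on the left and one on the right, and the product holds every atom of both. Two bonds form, C9-Si1 and C9-H1, and one breaks, Si1-H1: H1 passes from Si1 to C9. In the product, C9 has four neighbours: Si1, the former H1, O5 and the carbon of its methyl group. Those four are all different, and the drawing gives C9 a defined configuration. Si1 ends with C9 in the place of H1. Read from the silicon, the old carbene is now a methoxyethyl group, bound through C9.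

One set of geometries, optimised at B3LYP-D3(BJ)/def2-SVP, serves both levels; each reaction energy is taken between the separate, relaxed molecules of the two sides; the comparison is of electronic energies in the gas phase. This step's reaction energy is -74.2 kcal/mol at M06-2X/def2-TZVP and -72.6 kcal/mol at ωB97M-V/def2-TZVP; the shift is +1.6 kcal/mol. For this class (39 counted steps), the shift has a median of +1.9 kcal/mol, eight of ten from +1.4 kcal/mol to +2.4 kcal/mol; this step is among those counted and lies inside that span. For a further step of this class, the class's rule gives its reaction energy at ωB97M-V/def2-TZVP as the one at M06-2X/def2-TZVP plus 1.9 kcal/mol, allowing 0.5 kcal/mol (how far the span above reaches from its median); such a margin covers the move from one level to the other and says nothing of the error left at the second. Applied to this step, the rule turns -74.2 kcal/mol into -72.3 kcal/mol (plus 1.9 kcal/mol), where ωB97M-V/def2-TZVP gives -72.6 kcal/mol, 0.3 kcal/mol away, inside the margin.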